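Start with what is drawn. In `COC(=O)[C@H:5]1[CH:9]=[CH:3][CH:8]=[CH:4]1` the methyl ester group sits on C5, the one saturated carbon of a five-membered ring, and the same carbon carries H5. Its ring neighbours are C9 and C4, each the end of a double bond. In the product `COC(=O)[C:5]1=[CH:9][CH:3]=[CH:8][CH2:4]1` the hydrogen has moved to the neighbouring carbon. H5-C5 breaks and H5-C4 forms. C5-C9 rises to a double bond while C9-C3 drops to a single bond. C3-C8 rises to a double bond while C8-C4 drops to a single bond. The ester group now stands on a carbon of the diene itself. In the transition state the ester carbonyl group is turned s-trans to the forming C5-C9 double bond.

From the structures one would expect an easy shift. The forecaster reasoned that the ring holds its carbons close and that the hydrogen would have only a short way to travel. It reasoned that the ester group on C5 should take up some of the shared ring electron density at the transition state, and that this should trim the climb somewhat against the unsubstituted ring. For the energy balance, the forecaster argued that the product should gain from joining the ester group to the diene, so that the product would be the more stable isomer.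

Before any energy, the convention: barriers are counted from the reactant at its lowest located minimum; unless something else is named they are given in electronic energy, in the gas phase, at ωB97M-V/def2-TZVP//B3LYP-D3(BJ)/def2-SVP. The calculation gives a barrier of 22.5 kcal/mol in electronic energy above the reactant at its lowest located minimum at ωB97M-V/def2-TZVP//B3LYP-D3(BJ)/def2-SVP in the gas phase. On the height of the climb, the blind forecast of 23.0 kcal/mol for the barrier in electronic energy above the reactant at its lowest located minimum at ωB97M-V/def2-TZVP//B3LYP-D3(BJ)/def2-SVP in the gas phase came out 0.5 kcal/mol too high, which counts as a hit. On the balance between the two isomers, the blind forecast of -4.0 kcal/mol for the reaction energy in electronic energy between the separate, relaxed molecules of the two sides at ωB97M-V/def2-TZVP//B3LYP-D3(BJ)/def2-SVP in the gas phase came out 2.4 kcal/mol too high.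

Where the count starts is the next question. Followed back along the path, the calculation gives a barrier of 22.5 kcal/mol in electronic energy above the minimum at the reactant end of the path at ωB97M-V/def2-TZVP//B3LYP-D3(BJ)/def2-SVP in the gas phase.

Then the methods: on this one geometry the barrier in electronic energy above the reactant at its lowest located minimum in the gas phase comes to 21.2 kcal/mol at B3LYP-D3(BJ)/def2-SVP, 20.2 kcal/mol at M06-2X/def2-SVP, 21.1 kcal/mol at M06-2X/def2-TZVP and 22.5 kcal/mol at ωB97M-V/def2-TZVP. Against the geometry's own method, going from B3LYP-D3(BJ)/def2-SVP to M06-2X/def2-SVP//B3LYP-D3(BJ)/def2-SVP, in electronic energy in the gas phase, moves the barrier by 1.0 kcal/mol, which counts as about the same. With the other basis set, going from B3LYP-D3(BJ)/def2-SVP to M06-2X/def2-TZVP//B3LYP-D3(BJ)/def2-SVP, in electronic energy in the gas phase, moves the barrier by 0.1 kcal/mol, which counts as about the same.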